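Start with the groups on the reacting carbons, since the drawing gives them all: `CCS/[CH:1]=[CH:8]/[CH:2]=[CH2:5].CO/[CH:4]=[CH:9]/C#N>>CCS[C@@H:1]1[CH:8]=[CH:2][CH2:5][C@H:4](OC)[C@H:9]1C#N`. Partner A is `[CH2:5]=[CH:2]/[CH:8]=[CH:1]/SCC`, which bears C1, C2, C5 and C8, and partner B is `CO/[CH:4]=[CH:9]/C#N`, which bears C4 and C9. At one end of the chain of partner A, C1 carries the ethylthio group; at the other end, C5 is a bare methylene end. The inner carbons, C8 and C2, carry only hydrogen. In partner B, C4 carries the methoxy group, and the cyano group sits on its neighbour C9.

As drawn, from left to right, this step is a Diels-Alder reaction.

Comparing the two sides, C5-C4 and C1-C9 form, so a ring of six carbons closes. C2-C8 rises to a double bond, while C8-C1, C5-C2 and C4-C9 each drop to a single bond. Three things are open. Which pair of frontier orbitals lies closer in energy? Do the two new bonds grow in step, or does one end of the ring close ahead of the other? And how high is the climb?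

The orbitals can be taken from the separate molecules. In the calculation, the gap from the HOMO of partner A to the LUMO of partner B at B3LYP-D3(BJ)/def2-SVP, 4.6 eV, is smaller than the gap from the HOMO of partner B to the LUMO of partner A at B3LYP-D3(BJ)/def2-SVP, 6.0 eV.

Now the transition state, where the reacting atoms form a ring of six atoms in the exo arrangement. Charges are IAO charges and bond orders are Wiberg bond orders in the IAO basis, at B3LYP-D3(BJ)/def2-SVP. How long are the new bonds at this point, and how far has each come? The optimised structure has 1.92 Å for C5-C4 and 2.61 Å for C1-C9 at the transition state. C5-C4 has made 56% of its change in bond order, and C1-C9 has made 23% of its change in bond order. Along the path C1-C9 lags behind C5-C4, and the structure has a synchronicity of 0.58 at the transition state. The old bonds are on the move as well: here we find C4-C9 with a bond order of 1.27 at the transition state and C2-C8 with a bond order of 1.42. Where does this point lie between the two ends, and how does the path run? The transition state is early, and the path has a single stage.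

That leaves the energy, and one convention covers it: energies are given in free energy (low modes after Grimme, 1 atm) at PBE0-D3(BJ)/def2-TZVP//B3LYP-D3(BJ)/def2-SVP in the gas phase and a barrier is counted from the separated molecules, unless something else is named. The calculation gives a barrier of 32.1 kcal/mol at PBE0-D3(BJ)/def2-TZVP//B3LYP-D3(BJ)/def2-SVP in the gas phase, in free energy (low modes after Grimme, 1 atm), above the separated molecules. The step ends with a -18.5 kcal/mol reaction energy at PBE0-D3(BJ)/def2-TZVP//B3LYP-D3(BJ)/def2-SVP in the gas phase, in free energy (low modes after Grimme, 1 atm), between the separate, relaxed molecules of the two sides.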